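The forecaster saw the structures on both sides of the step and the bonds that change, and it saw no number of the calculation. It could read which ring is involved and where the aryl group stands. It could not read how high the path climbs or how far the breaking bond stretches at the saddle point. The step as drawn is `Fc1ccc([C@@H:8]2[CH2:7][CH:9]=[N:6]2)cc1>>Fc1ccc(/[CH:8]=[N:6]/[CH:9]=[CH2:7])cc1`. The step drawn here, read from left to right, is a four-electron ring opening of a 1-azetine. The reactant holds one ring of four atoms, three carbons and a nitrogen. In that ring C8 carries the fluorinated aryl ring and one hydrogen, C7 is a methylene group, and C9 is joined to N6 by the double bond. Read across the arrow, C7-C8 breaks, C7-C9 rises to a double bond, N6-C8 rises to a double bond, and C9-N6 drops to a single bond. The product is an open chain that runs from the aryl ring through C8, N6 and C9 to the methylene end at C7.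

The forecaster reasoned that the breaking bond would place partial radical or polar character on C8. It thought that the aryl ring would delocalize that character at the transition state. It also expected the new carbon-nitrogen double bond to be conjugated with the same ring. Both effects should lower the barrier relative to the parent ring opening with an all-carbon framework. The ring nitrogen was thought to weaken the framework and to lower the barrier somewhat further. The forecaster concluded that the barrier should lie well below the parent value. The forecaster judged the step to be strongly exothermic, so the transition state should not be late. It argued that cleavage would have to progress before the new pi system could gain enough stabilization. The forecaster inferred that C7-C8 should be strongly stretched at the saddle point, with the termini still short of their final conjugated geometry. The forecaster concluded that this distance would lie between a normal single bond and the separated geometry of the product, and that the transition state would be central.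

On the computed surface, the path runs in one stage. Energies are given in enthalpy at ωB97M-V/def2-TZVP//B3LYP-D3(BJ)/def2-SVP in the gas phase, unless something else is named, and a barrier is counted from the reactant at its lowest located minimum. The first question on the height of the barrier is the surrounding medium. Going from the gas phase to a conductor-like polarizable continuum model of acetonitrile at B3LYP-D3(BJ)/def2-SVP, in electronic energy, moves the barrier, counted from the reactant at its lowest located minimum, by 0.4 kcal/mol, which counts as about the same. Next, going from the gas phase to the SMD (solvation model based on density) continuum model of acetonitrile at B3LYP-D3(BJ)/def2-SVP, in electronic energy, raises the barrier, counted from the reactant at its lowest located minimum, by 1.3 kcal/mol. For the other solvent, going from the gas phase to a conductor-like polarizable continuum model of toluene at B3LYP-D3(BJ)/def2-SVP, in electronic energy, moves the barrier, counted from the reactant at its lowest located minimum, by 0.2 kcal/mol, which counts as about the same. Then, going from the gas phase to the SMD (solvation model based on density) continuum model of toluene at B3LYP-D3(BJ)/def2-SVP, in electronic energy, moves the barrier, counted from the reactant at its lowest located minimum, by 1.0 kcal/mol, which counts as about the same. The second question is the choice of functional and basis set. On the geometries optimised at B3LYP-D3(BJ)/def2-SVP, the saddle point's and those of the minima on both sides, the barrier in enthalpy above the reactant at its lowest located minimum in the gas phase comes to 24.0 kcal/mol at B3LYP-D3(BJ)/def2-SVP, 25.7 kcal/mol at PBE0-D3(BJ)/def2-TZVP, 29.8 kcal/mol at ωB97X-D/def2-SVP, 28.4 kcal/mol at ωB97X-D/def2-TZVP and 27.9 kcal/mol at ωB97M-V/def2-TZVP. The blind forecast of 26.0 kcal/mol for the barrier in enthalpy above the reactant at its lowest located minimum at ωB97M-V/def2-TZVP//B3LYP-D3(BJ)/def2-SVP in the gas phase was 1.9 kcal/mol too low, which counts as a hit. The step as a whole carries a reaction energy in enthalpy between the separate, relaxed molecules of the two sides at ωB97M-V/def2-TZVP//B3LYP-D3(BJ)/def2-SVP in the gas phase that comes to -9.9 kcal/mol.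

The geometry of the saddle point is the next matter, and the bond to follow is the one that opens the ring. The path starts with a C7-C8 distance of 1.57 Å at the reactant end of the path and reaches a C7-C8 distance of 2.09 Å at the transition state. The forecast of 2.12 Å for C7-C8 was 0.03 Å too long, which counts as a hit.

The electrons come next: the charges on the two carbons of the breaking bond, then the order of each changing bond. Charges are IAO charges and bond orders are Wiberg bond orders in the IAO basis, at B3LYP-D3(BJ)/def2-SVP. The methylene carbon carries -0.29 e on C7 at the reactant end of the path and -0.35 e on C7 at the transition state. The carbon with the aryl ring carries 0.01 e on C8 at the reactant end of the path and 0.03 e on C8 at the transition state. Among the two bonds of the ring that give up order, the structure shows a bond order of 0.57 for C7-C8 and a bond order of 1.63 for C9-N6. The two bonds heading for double-bond order carry a bond order of 1.31 for C7-C9 and a bond order of 1.25 for N6-C8. C7-C8 has covered 44% of the way to its product bond order. The blind forecast that the transition state would be central holds: the saddle point is central.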